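Let us start with what is drawn on the board. The dipole is `C=C[C:8]#[N+:5][O-:3]`: a vinyl group sits on C8, and C8 is joined to N5, which carries the formal positive charge, with the negative one on O3. The alkene is `[CH2:6]=[C:7](Br)C(=O)OC`: C6 is a plain methylene end, and C7 carries both the bromine and the methyl ester group. C8-C6 forms and O3-C7 forms, so a ring closes, and we arrive at `C=C[C:8]1=[N:5][O:3][C@:7](Br)(C(=O)OC)[CH2:6]1`, where C7 has four different neighbours and the vinyl group still hangs on C8. At the saddle point the reacting atoms form a ring of five, and the ester carbonyl group is in the s-cis arrangement with the reacting double bond beside it.

What would one say about the height of this step from the structures alone? The forecaster reasoned that the ester group should make the alkene a willing partner for the dipole carbon. It thought that bromine and ester, both placed where the oxygen arrives, would push the barrier up against a plain terminal alkene. It expected the vinyl group to spread out the dipole's frontier orbital and dampen its reactivity. The s-cis arrangement should, in the forecaster's view, add one further penalty. For the reaction energy the forecaster argued that two pi bonds are traded for two sigma bonds, and it expected a strong release of energy, trimmed somewhat by the quaternary centre.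

Now we need a convention: unless something else is named, an energy here is an electronic energy at ωB97M-V/def2-TZVP on geometries from B3LYP-D3(BJ)/def2-SVP in the gas phase, and a barrier is counted from the separated molecules. With that agreed, the calculation gives a 10.4 kcal/mol barrier in electronic energy above the separated molecules at ωB97M-V/def2-TZVP//B3LYP-D3(BJ)/def2-SVP in the gas phase. On the height of the step, the blind forecast of 13.5 kcal/mol for the barrier in electronic energy above the separated molecules at ωB97M-V/def2-TZVP//B3LYP-D3(BJ)/def2-SVP in the gas phase came out 3.1 kcal/mol too high. Across the whole reaction we find a -51.4 kcal/mol reaction energy in electronic energy between the separate, relaxed molecules of the two sides at ωB97M-V/def2-TZVP//B3LYP-D3(BJ)/def2-SVP in the gas phase. The blind forecast of -42.0 kcal/mol for the reaction energy in electronic energy between the separate, relaxed molecules of the two sides at ωB97M-V/def2-TZVP//B3LYP-D3(BJ)/def2-SVP in the gas phase came out 9.4 kcal/mol too high.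

That is one way to quote this saddle point, and we walk through the kinds of energy in turn. For the vibrational ground level, going from electronic energy to electronic energy with zero-point energy at B3LYP-D3(BJ)/def2-SVP in the gas phase moves the barrier, counted from the separated molecules, by 0.8 kcal/mol, which counts as about the same. The enthalpy of activation is the difference in enthalpy, meaning electronic energy with zero-point and thermal terms, between the transition state and the chosen starting point. Here going from electronic energy to enthalpy at B3LYP-D3(BJ)/def2-SVP in the gas phase moves the barrier, counted from the separated molecules, by 0.4 kcal/mol, which counts as about the same. The free energy is another matter: we get a 24.0 kcal/mol barrier in free energy (harmonic, 1 atm) above the separated molecules at ωB97M-V/def2-TZVP//B3LYP-D3(BJ)/def2-SVP in the gas phase. Treating the low modes differently leaves us with a 24.6 kcal/mol barrier in free energy (low modes after Grimme, 1 atm) above the separated molecules at ωB97M-V/def2-TZVP//B3LYP-D3(BJ)/def2-SVP in the gas phase. Changing the standard state, we write down a 22.1 kcal/mol barrier in free energy (harmonic, 1 M) above the separated molecules at ωB97M-V/def2-TZVP//B3LYP-D3(BJ)/def2-SVP in the gas phase.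

Then the starting point of the count. The two partners form a complex on their way in, and from there the same saddle point shows a 15.3 kcal/mol barrier in electronic energy above the complex of the two partners at ωB97M-V/def2-TZVP//B3LYP-D3(BJ)/def2-SVP in the gas phase. In free energy from that zero the board gets an 18.9 kcal/mol barrier in free energy (harmonic, 1 atm) above the complex of the two partners at ωB97M-V/def2-TZVP//B3LYP-D3(BJ)/def2-SVP in the gas phase. At the level of the geometries, counted from the complex of the two partners the barrier in electronic energy at B3LYP-D3(BJ)/def2-SVP in the gas phase is 6.6 kcal/mol higher than counted from the separated molecules. The depth of the complex is no sharp number here: in a double-zeta basis close partners borrow each other's basis functions, and that lowers both the complex and the transition state by a few kcal/mol against the separated molecules.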